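`O=[C:7]=[CH:4]Br.C1CO[CH:3]=[CH:1]C1>>O=[C:7]1[C@@H:4](Br)[C@@H:1]2CCCO[C@H:3]12`

`O=[C:7]=[CH:4]Cl.C1CO[CH:3]=[CH:1]C1>>O=[C:7]1[C@H:4](Cl)[C@H:1]2CCCO[C@@H:3]12`

The pair shown is made of two reactions of a single class: each time, from left to right as drawn, a [2+2] cycloaddition of a ketene with an alkene to a cyclobutanone.

The bromo member and the chloro member start from the same partner: a six-membered ring of five carbon atoms and one oxygen atom, with one carbon-carbon double bond. That double bond joins C1 and C3, and C3 carries the ring oxygen. The other partner on the left-hand side is a ketene, in which C7 stands between the carbonyl oxygen and C4, with a double bond to each, and C4 bears one hydrogen. On the right-hand side stands a single molecule with two fused rings: the six-membered ring of the left-hand side and a new four-membered ring that holds the carbonyl group. The new ring runs through C7, C4, C1 and C3, and the two rings share C1 and C3. Two bonds form, C4-C1 and C7-C3, and no bond breaks. C4-C7 drops to a single bond, and C3-C1 drops to a single bond. The one group that is changed is the halogen: bromine in the bromo member, chlorine in the chloro member. It sits on C4, itself an atom whose bonds change, in the ketene on the left-hand side and in the new ring on the right-hand side.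

Reactants and products keep their gas-phase structures, and the solvent model is applied to these in a single-point calculation; a reaction energy is, for both members, the difference between the separate, relaxed molecules of the two sides, left-hand side subtracted from right-hand side; neither the kind of energy nor the level changes: each number is an electronic reaction energy at B3LYP-D3(BJ)/def2-SVP; two reaction energies within 1.0 kcal/mol of each other are too close to call; otherwise the more negative one is named as the lower.

The bromo member has a reaction energy of -26.5 kcal/mol in the gas phase, the chloro member one of -27.1 kcal/mol; with a difference of 0.6 kcal/mol no lower member is named.

Taken in a conductor-like polarizable continuum model of acetonitrile, the reaction energy is -27.9 kcal/mol in the bromo member's case and -29.1 kcal/mol in the chloro member's: the chloro member is lower in reaction energy by 1.2 kcal/mol.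

Run the chloro member's reaction forwards and the bromo member's backwards, on paper: the energy of that exchange is the chloro member's reaction energy less the bromo member's.

Putting the conductor-like model of acetonitrile in place of the gas phase shifts the bromo member's reaction energy by -1.4 kcal/mol and the chloro member's by -2.0 kcal/mol: the difference goes from -0.6 kcal/mol to -1.2 kcal/mol, a change of 0.6 kcal/mol.

Within the class (45 counted pairs from 58 reactions), by size, reaction energies shift by 1.5 kcal/mol in the median and differences change by 0.5 kcal/mol; eight in ten differences change by no more than 0.8 kcal/mol; a lower member can be named in the gas phase in 39 pairs: in the conductor-like model of acetonitrile the same member is lower in 39, the other in none, and the call is too close in none; this pair is one of the pairs counted for the class.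

Given a further pair from this class, estimate the difference in the conductor-like model of acetonitrile by the one in the gas phase; eight times out of ten the two lie within 0.8 kcal/mol; of the 39 ranked pairs the ranking survives in 39; single reaction energies are shifted at least twice as much, 1.5 kcal/mol against 0.5 kcal/mol in the median; the accuracy of the continuum model is not what these counts test.

For this pair the rule is off by 0.6 kcal/mol, a miss within the 0.8 kcal/mol that covers eight pairs in ten; no ranking can be given in the gas phase; in the conductor-like model of acetonitrile the chloro member is the lower.

How often such an estimate holds was counted on some computed cases of the class; for further cases it may hold less often.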